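What happens when these two molecules meet, and how close does a forecast from the structures alone come?

Let us start with what the forecaster could see: the drawn structures, the bonds that change, the level, the medium and what was asked. No number of the calculation was in view. The reaction as drawn is `FC(F)(F)[C:8]([CH:4]=[CH2:9])=[O:6].C/[CH:2]=[CH:1]\c1ccco1>>C[C@@H:2]1[O:6][C:8](C(F)(F)F)=[CH:4][CH2:9][C@@H:1]1c1ccco1`. As drawn, from left to right, this step is a hetero-Diels-Alder reaction of a heterodiene with an alkene. Partner A is `[CH2:9]=[CH:4][C:8](=[O:6])C(F)(F)F`, which bears C4, O6, C8 and C9, and partner B is `C/[CH:2]=[CH:1]\c1ccco1`, which bears C1 and C2.

Read the drawing slowly, label by label. The trifluoromethyl group stands on C8, the furan ring on C1 and the methyl group on C2. C9-C1 and O6-C2 are the two bonds that form. C4-C8 rises to a double bond, and C9-C4, C8-O6 and C1-C2 each drop to a single bond. Count around the product and you find a ring of six atoms: O6, C8, C4, C9, C1 and C2.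

Now the forecaster's reasoning. From the structures, one would expect the trifluoromethyl group to make partner A strongly electron-poor. The furan ring and the methyl group should make the alkene of partner B electron-rich. The forecaster reasoned that C9 would be the most electrophilic site. The forecaster thought that O6 would be only a weak electrophile. It expected the C9-C1 distance at the transition state to be fairly short and the O6-C2 distance to be still long. It reasoned that such a pairing would leave a small electronic gap and that this gap would keep the barrier down. The forecaster concluded that both new bonds would still be long and that the transition state would be early.

With that in mind, we can open the calculation. For the energies, one convention applies: unless something else is named, barriers are counted from the complex of the two partners and given in electronic energy, in the gas phase, at ωB97M-V/def2-TZVP//B3LYP-D3(BJ)/def2-SVP. Now for the height of the climb. Keeping the structures of the saddle point and of the minima on both sides as B3LYP-D3(BJ)/def2-SVP gave them, the barrier in electronic energy above the complex of the two partners in the gas phase is 22.8 kcal/mol at B3LYP-D3(BJ)/def2-SVP, 22.2 kcal/mol at B3LYP-D3(BJ)/6-31G(d), 26.6 kcal/mol at M06-2X/def2-TZVP, 25.8 kcal/mol at ωB97X-D/def2-SVP and 26.6 kcal/mol at ωB97M-V/def2-TZVP. The blind forecast of 12.0 kcal/mol for the barrier in electronic energy above the complex of the two partners at ωB97M-V/def2-TZVP//B3LYP-D3(BJ)/def2-SVP in the gas phase turned out 14.6 kcal/mol too low. Over the whole step, the calculation arrives at a reaction energy that comes to -27.9 kcal/mol between the minima at the two ends of the path, in electronic energy at ωB97M-V/def2-TZVP//B3LYP-D3(BJ)/def2-SVP in the gas phase.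

You asked what happens, so let us look at the structure at the top of the climb. The path runs in one stage, and the saddle point carries a single imaginary frequency of 459i cm-1. The reacting atoms form a ring of six atoms there, in the endo arrangement. The optimised structure has C9-C1 at 2.11 Å at the transition state. The forecast of 2.15 Å for C9-C1 turned out 0.04 Å too long, which counts as a hit. The carbon-oxygen contact comes to O6-C2 at 2.10 Å. The forecast of 2.55 Å for O6-C2 turned out 0.45 Å too long. Beside these stand C9-C1 at 1.55 Å at the product end of the path and O6-C2 at 1.43 Å.

Lengths are one measure, and electrons give another. Two terms need defining here: by bond order is meant the Wiberg bond order in the IAO basis, by charge the IAO charge, at B3LYP-D3(BJ)/def2-SVP. The two new bonds show a C9-C1 bond order of 0.42 at the transition state and an O6-C2 bond order of 0.31. Within partner A, the same structure has a C4-C8 bond order of 1.36, a C9-C4 bond order of 1.41 and a C8-O6 bond order of 1.48. Partner B contributes a C1-C2 bond order of 1.38. Charge has moved as well: partner B has given up 0.20 e of charge at the transition state, and partner A has taken up 0.20 e of charge at the transition state.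

Last comes the place of the saddle point along the path. C9-C1 has covered 43% of the way to its product bond order at the transition state, and O6-C2 has covered 34% of the way to its product bond order. The two forming bonds have made 39% of their change in bond order on average. The structure also has a synchronicity of 0.88 at the transition state. The blind forecast that the transition state would be early holds: the transition state is early.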